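`CC(=O)N[c:7]1o[cH:5][cH:9][cH:4]1.C1COC([CH:3]=[O:6])O1`

What sits on the atoms that must react? C7 of the furan ring carries the nitrogen of an acetamido group, and it is bonded to the ring oxygen and to C4. C5, on the other side of that ring oxygen, carries only hydrogen and is bonded to C9. The aldehyde carbon C3 carries a dioxolane ring, and O6 is its carbonyl oxygen. The step as drawn is `CC(=O)N[c:7]1o[cH:5][cH:9][cH:4]1.C1COC([CH:3]=[O:6])O1>>CC(=O)N[C@:7]12O[C@H:5]([CH:9]=[CH:4]1)[O:6][C@H:3]2C1OCCO1`.

As drawn, from left to right, this step is a hetero-Diels-Alder reaction of a diene with a heterodienophile.

Which bonds have to change? Two bonds form, C7-C3 and C5-O6. C3-O6 drops to a single bond, C7-C4 and C9-C5 drop to single bonds, and C4-C9 rises to a double bond. At the transition state the reacting atoms form a ring of six atoms, and the arrangement is exo.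

What could be said before any calculation? From the structures the forecaster expected the nitrogen lone pair to push density onto C7, mistaking that carbon for the diene's nucleophilic end, which with this donor is C5, and it expected the dioxolane ring to make C3 electron-poor. That supposed polar match, it argued, should lower the barrier. The forecaster reasoned that breaking the aromaticity of the furan ring would cost energy. It thought that trading a carbon-oxygen pi bond for a sigma bond would be less rewarding than consuming a carbon-carbon pi bond. With nitrogen and oxygen both on C7, one would expect some gain for the product. The forecaster concluded that the supposed polar help would not remove the barrier and that the reaction would release energy.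

How high is the saddle point, and counted from what? Here the level is ωB97M-V/def2-TZVP//B3LYP-D3(BJ)/def2-SVP in the gas phase, energies are told in electronic energy and a barrier is measured from the separated molecules, save where something else is named. The calculation gives a barrier of 18.5 kcal/mol in electronic energy above the separated molecules at ωB97M-V/def2-TZVP//B3LYP-D3(BJ)/def2-SVP in the gas phase. On the height of this saddle point, the blind forecast of 23.0 kcal/mol for the barrier in electronic energy above the separated molecules at ωB97M-V/def2-TZVP//B3LYP-D3(BJ)/def2-SVP in the gas phase lies 4.5 kcal/mol over the calculated value.

Is bare electronic energy enough? Zero-point energy is the vibrational energy that a molecule keeps even in its lowest vibrational state. With that term included, the saddle point has a barrier of 20.1 kcal/mol in electronic energy with zero-point energy above the separated molecules at ωB97M-V/def2-TZVP//B3LYP-D3(BJ)/def2-SVP in the gas phase.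

Does enthalpy tell a different story? The enthalpy count yields a barrier of 19.2 kcal/mol in enthalpy above the separated molecules at ωB97M-V/def2-TZVP//B3LYP-D3(BJ)/def2-SVP in the gas phase. At B3LYP-D3(BJ)/def2-SVP in the gas phase, enthalpy in place of electronic energy moves the barrier, counted from the separated molecules, by 0.7 kcal/mol: the two values count as about the same.

And free energy? The harmonic treatment yields a barrier of 34.5 kcal/mol in free energy (harmonic, 1 atm) above the separated molecules at ωB97M-V/def2-TZVP//B3LYP-D3(BJ)/def2-SVP in the gas phase. How much hangs on the low modes? Treating them after Grimme brings a barrier of 34.8 kcal/mol in free energy (low modes after Grimme, 1 atm) above the separated molecules at ωB97M-V/def2-TZVP//B3LYP-D3(BJ)/def2-SVP in the gas phase. What of the standard state? The harmonic treatment at the molar standard state brings a barrier of 32.6 kcal/mol in free energy (harmonic, 1 M) above the separated molecules at ωB97M-V/def2-TZVP//B3LYP-D3(BJ)/def2-SVP in the gas phase. With both choices in place, the saddle point has a barrier of 32.9 kcal/mol in free energy (low modes after Grimme, 1 M) above the separated molecules at ωB97M-V/def2-TZVP//B3LYP-D3(BJ)/def2-SVP in the gas phase.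

Where does the step lead? The two sides show a reaction energy that comes to -4.9 kcal/mol in electronic energy between the separate, relaxed molecules of the two sides at ωB97M-V/def2-TZVP//B3LYP-D3(BJ)/def2-SVP in the gas phase. The blind forecast of -8.0 kcal/mol for the reaction energy in electronic energy between the separate, relaxed molecules of the two sides at ωB97M-V/def2-TZVP//B3LYP-D3(BJ)/def2-SVP in the gas phase lies 3.1 kcal/mol under the calculated value. The path has a reaction energy that comes to 2.0 kcal/mol in electronic energy between the minima at the two ends of the path at ωB97M-V/def2-TZVP//B3LYP-D3(BJ)/def2-SVP in the gas phase. The same two minima also show a reaction energy that comes to 9.8 kcal/mol in electronic energy between the minima at the two ends of the path at B3LYP-D3(BJ)/def2-SVP in the gas phase.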